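A student asks: how high is the barrier of this step, and from where is it counted?

Let us start with what is drawn: `CC(=O)[N-:3]/[N+:8](C)=[N:9]/C(F)F.CS[C:7]#[CH:1]>>CS[C:7]1=[CH:1][N:9](C(F)F)[N:8](C)[N:3]1C(C)=O`. Look first at the groups on the reacting atoms. N3 bears the acetyl group and a formal negative charge. N8, in the middle of the nitrogen chain, bears a methyl group and a formal positive charge. N9 bears the difluoromethyl group. On the alkyne, C7 bears the methylthio group and C1 bears a hydrogen. Two bonds form, N9-C1 and N3-C7, and they close a five-membered ring of N3, N8, N9, C1 and C7. N9-N8 drops to a single bond.

The step drawn here, read from left to right, is a 1,3-dipolar cycloaddition of an azimine to an alkyne.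

What might one foresee from these structures alone? The forecaster reasoned that the acetyl group would spread the negative charge of N3. It expected the difluoromethyl group on N9 to lower the empty orbital of the dipole. The methylthio group should raise the filled orbital of the alkyne. The forecaster thought an all-nitrogen dipole high in energy and expected a small gap to the alkyne. The forecaster judged the barrier from these points. For the energy of the whole step, the forecaster reasoned that two new carbon-nitrogen sigma bonds should pay for the alkyne pi bond and a weak nitrogen-nitrogen pi bond. It expected the loss of the charge separation in the azimine to add to the energy released.

Now to your question. Let us fix one convention first: unless something else is named, an energy here is an electronic energy at ωB97M-V/def2-TZVP on geometries from B3LYP-D3(BJ)/def2-SVP in the gas phase, and a barrier is counted from the separated molecules. The calculation finds a barrier of 13.6 kcal/mol in electronic energy above the separated molecules at ωB97M-V/def2-TZVP//B3LYP-D3(BJ)/def2-SVP in the gas phase.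

The blind forecast of 14.0 kcal/mol for the barrier in electronic energy above the separated molecules at ωB97M-V/def2-TZVP//B3LYP-D3(BJ)/def2-SVP in the gas phase was 0.4 kcal/mol too high, which counts as a hit.

Every barrier needs a zero, though. Move it, and the same saddle point carries a barrier of 16.9 kcal/mol in electronic energy above the complex of the two partners at ωB97M-V/def2-TZVP//B3LYP-D3(BJ)/def2-SVP in the gas phase. The distance between the two zeros has a value of its own: counted from the complex of the two partners the barrier in electronic energy at B3LYP-D3(BJ)/def2-SVP in the gas phase is 6.5 kcal/mol higher than counted from the separated molecules. Keep basis-set superposition in mind: with a double-zeta basis, partners that sit close use each other's basis functions, so the complex and the saddle point both come out a few kcal/mol too low relative to the separated molecules.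

Next, keep the structures and change only the method. The method that produced the geometries yields a barrier of 6.2 kcal/mol in electronic energy above the separated molecules at B3LYP-D3(BJ)/def2-SVP in the gas phase. Two further methods can be applied to those same structures. In electronic energy in the gas phase, the change from B3LYP-D3(BJ)/def2-SVP to PBE0-D3(BJ)/def2-TZVP//B3LYP-D3(BJ)/def2-SVP raises the barrier, counted from the separated molecules, by 3.6 kcal/mol. Likewise, in electronic energy in the gas phase, the change from B3LYP-D3(BJ)/def2-SVP to ωB97X-D/def2-SVP//B3LYP-D3(BJ)/def2-SVP raises the barrier, counted from the separated molecules, by 4.0 kcal/mol.

Finally, let us see where the step leads. The path ends with a reaction energy in electronic energy between the minima at the two ends of the path at ωB97M-V/def2-TZVP//B3LYP-D3(BJ)/def2-SVP in the gas phase that comes to -60.1 kcal/mol. The same minima carry a reaction energy in electronic energy between the minima at the two ends of the path at B3LYP-D3(BJ)/def2-SVP in the gas phase that comes to -57.5 kcal/mol. The separated sides come with a reaction energy in electronic energy between the separate, relaxed molecules of the two sides at ωB97M-V/def2-TZVP//B3LYP-D3(BJ)/def2-SVP in the gas phase that comes to -68.9 kcal/mol.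

The blind forecast of -50.0 kcal/mol for the reaction energy in electronic energy between the separate, relaxed molecules of the two sides at ωB97M-V/def2-TZVP//B3LYP-D3(BJ)/def2-SVP in the gas phase was 18.9 kcal/mol too high.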